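In the drawn step `C[N:4]=[N+:7]=[N-:9].C1C[CH:1]=[C:6](C2OCCO2)C1>>C[N:4]1[N:7]=[N:9][C@:6]2(C3OCCO3)CCC[C@H:1]12`, a methyl group sits on N4 at one end of the azide chain, and N9 at the other end carries no substituent. On the ring alkene, C6 carries the dioxolane ring and a ring methylene, and C1 carries a hydrogen and a ring methylene. The step drawn here, read from left to right, is a 1,3-dipolar cycloaddition of an azide to an alkene. Two bonds form, N4-C1 and N9-C6, and C1-C6 and N4-N7 each drop to a single bond. The product holds a new five-membered ring of N4, N7, N9, C6 and C1, fused to the carbocycle.

The forecaster reasoned that the acetal group on C6 would neither activate nor strongly deactivate the alkene. The forecaster thought that this group would impede the approach of N9 to C6. The forecaster argued that a cyclopentene double bond should be less reactive than a terminal alkene, which is mistaken as a general rule, since cyclopentene itself is somewhat more reactive toward azides than a simple terminal alkene. The forecaster judged the azide an unactivated dipole. The forecaster expected a barrier somewhat above that of azide additions to simple terminal alkenes. The forecaster expected a clearly negative reaction energy, since sigma bonds would replace a carbon-carbon pi bond. It expected a moderately exothermic step for an azide addition to an alkene of this kind.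

To put numbers on this, the level is ωB97M-V/def2-TZVP//B3LYP-D3(BJ)/def2-SVP in the gas phase, the energies are given in electronic energy and a barrier is counted from the separated molecules, unless something else is named. The calculation gives a barrier of 16.9 kcal/mol at ωB97M-V/def2-TZVP//B3LYP-D3(BJ)/def2-SVP in the gas phase, in electronic energy, above the separated molecules. Concerning the height of the climb, the blind forecast of 22.0 kcal/mol for the barrier in electronic energy above the separated molecules at ωB97M-V/def2-TZVP//B3LYP-D3(BJ)/def2-SVP in the gas phase came out 5.1 kcal/mol too high.

The first correction gives a barrier of 17.9 kcal/mol at ωB97M-V/def2-TZVP//B3LYP-D3(BJ)/def2-SVP in the gas phase, in electronic energy with zero-point energy, above the separated molecules. Next along the ladder stands a barrier of 17.3 kcal/mol at ωB97M-V/def2-TZVP//B3LYP-D3(BJ)/def2-SVP in the gas phase, in enthalpy, above the separated molecules. Then comes a barrier of 30.8 kcal/mol at ωB97M-V/def2-TZVP//B3LYP-D3(BJ)/def2-SVP in the gas phase, in free energy (harmonic, 1 atm), above the separated molecules. A different handling of the low modes gives a barrier of 31.2 kcal/mol at ωB97M-V/def2-TZVP//B3LYP-D3(BJ)/def2-SVP in the gas phase, in free energy (low modes after Grimme, 1 atm), above the separated molecules. A standard state is the reference pressure or concentration to which a free energy refers each molecule, and for dissolved species it is a fixed molar concentration. The change of standard state leaves a barrier of 28.9 kcal/mol at ωB97M-V/def2-TZVP//B3LYP-D3(BJ)/def2-SVP in the gas phase, in free energy (harmonic, 1 M), above the separated molecules and a barrier of 29.3 kcal/mol at ωB97M-V/def2-TZVP//B3LYP-D3(BJ)/def2-SVP in the gas phase, in free energy (low modes after Grimme, 1 M), above the separated molecules.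

Turning to the level of theory, one set of structures, the saddle point and the minima on both sides as optimised at B3LYP-D3(BJ)/def2-SVP, gives a barrier in electronic energy above the separated molecules in the gas phase of 11.2 kcal/mol at B3LYP-D3(BJ)/def2-SVP, 18.9 kcal/mol at B3LYP/6-31G(d), 15.8 kcal/mol at M06-2X/6-311+G(d,p), 15.3 kcal/mol at PBE0-D3(BJ)/def2-TZVP and 16.9 kcal/mol at ωB97M-V/def2-TZVP. Three comparisons with the geometry's own level come next. First, set against B3LYP-D3(BJ)/def2-SVP, B3LYP/6-31G(d)//B3LYP-D3(BJ)/def2-SVP raises the barrier, counted from the separated molecules, by 7.7 kcal/mol; both barriers are in electronic energy in the gas phase. Second, set against B3LYP-D3(BJ)/def2-SVP, M06-2X/6-311+G(d,p)//B3LYP-D3(BJ)/def2-SVP raises the barrier, counted from the separated molecules, by 4.6 kcal/mol; both barriers are in electronic energy in the gas phase. Third, set against B3LYP-D3(BJ)/def2-SVP, PBE0-D3(BJ)/def2-TZVP//B3LYP-D3(BJ)/def2-SVP raises the barrier, counted from the separated molecules, by 4.1 kcal/mol; both barriers are in electronic energy in the gas phase.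

The path ends in a -32.3 kcal/mol reaction energy at ωB97M-V/def2-TZVP//B3LYP-D3(BJ)/def2-SVP in the gas phase, in electronic energy, between the minima at the two ends of the path. It also shows a -27.4 kcal/mol reaction energy at B3LYP-D3(BJ)/def2-SVP in the gas phase, in electronic energy, between the minima at the two ends of the path. The step has a -37.3 kcal/mol reaction energy at ωB97M-V/def2-TZVP//B3LYP-D3(BJ)/def2-SVP in the gas phase, in electronic energy, between the separate, relaxed molecules of the two sides. The blind forecast of -25.0 kcal/mol for the reaction energy in electronic energy between the separate, relaxed molecules of the two sides at ωB97M-V/def2-TZVP//B3LYP-D3(BJ)/def2-SVP in the gas phase came out 12.3 kcal/mol too high.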